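`c1coc([C@@H:2]2[N:8]=[CH:6][CH2:7]2)n1`

How stretched is C7-C2 at the top of the climb, and how high is that top? Let us put the step on the board: `c1coc([C@@H:2]2[N:8]=[CH:6][CH2:7]2)n1>>c1coc(/[CH:2]=[N:8]/[CH:6]=[CH2:7])n1`.

The step drawn here, read from left to right, is a four-electron ring opening of a 1-azetine.

We start by reading the left-hand structure. The four ring atoms are C2, N8, C6 and C7. C2 carries one hydrogen and an oxazole ring, attached through the carbon between its oxygen and nitrogen. C6 carries one hydrogen and is double-bonded to N8, and C7 is a methylene end. Now we compare the right-hand structure. C7-C2 breaks and the ring opens. C6-N8 drops to a single bond, while C7-C6 and N8-C2 each rise to a double bond. So one sigma bond goes, and the double bond in the chain moves into a new position on each side of N8. This leaves us with three questions. How long is the breaking bond at the saddle point? How far have the four bonds travelled there? Does charge separate between the two carbons of the breaking bond?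

The charges are IAO charges and the bond orders are of Wiberg's kind, in the IAO basis, at B3LYP-D3(BJ)/def2-SVP.

Let us take the length of the breaking bond. The calculation has C7-C2 at 1.57 Å at the reactant end of the path and C7-C2 at 2.10 Å at the transition state. As for its progress, C7-C2 has made 45% of its change in bond order, with a C7-C2 bond order of 0.56. The remaining bonds of the list carry a C7-C6 bond order of 1.31, an N8-C2 bond order of 1.26 and a C6-N8 bond order of 1.63. Next we look at the two carbons. One end of the breaking bond has -0.29 e on C7 at the reactant end of the path and -0.33 e on C7 at the transition state. The other end has -0.01 e on C2 at the reactant end of the path and 0.00 e on C2 at the transition state.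

Where does this point lie between the two ends of the path? The transition state is central. And how are the bond changes spread along the path? Along the path the bonds change in one stage.

Now we can turn to energies. Unless something else is named, an energy here is an electronic energy at ωB97M-V/def2-TZVP on geometries from B3LYP-D3(BJ)/def2-SVP in the gas phase, and a barrier is counted from the minimum at the reactant end of the path. Reaching the saddle point takes a 32.7 kcal/mol barrier in electronic energy above the minimum at the reactant end of the path at ωB97M-V/def2-TZVP//B3LYP-D3(BJ)/def2-SVP in the gas phase. And where does the step end? The open chain stands at a reaction energy of -4.9 kcal/mol in electronic energy between the minima at the two ends of the path at ωB97M-V/def2-TZVP//B3LYP-D3(BJ)/def2-SVP in the gas phase.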